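The question is how high the barrier lies for the loss of carbon dioxide from `CN(C)C(=O)[C@H]1COC1=O`, and what the transition state of this step looks like.

A forecaster had the structures in front of it, along with the bonds that change, the level and the medium, and it had no energy, length, bond order or charge from the calculation. The reactant, labelled `CN(C)C(=O)[C@H:9]1[CH2:8][O:4][C:7]1=O`, holds a four-membered ring. Round the ring run C9, C8, O4 and C7. C7 carries the carbonyl oxygen, C9 carries the dimethylamide group, and C8 is a ring methylene. Two bonds break, C9-C7 and C8-O4, and the ring falls apart into the alkene `[CH2:8]=[CH:9]C(=O)N(C)C` and carbon dioxide, `O=[C:7]=[O:4]`. C9-C8 rises to a double bond, and O4-C7 rises to a double bond as well. The transition state in question has the amide carbonyl group s-cis to the forming C9-C8 double bond.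

The forecaster reasoned that both ring bonds would open in the same event. It reasoned that the carbon-oxygen bond C8-O4 would stretch strongly, and it expected the carbon-carbon bond C9-C7 to stretch to a lesser degree. The forecaster thought that the carbonyl of the departing carbon dioxide would ease the oxygen as C8-O4 opened. The forecaster reasoned that the opening ring and the conjugated alkene should make the step give off energy. Such a step should reach its saddle point short of the midpoint for C9-C7 and well along for C8-O4. The forecaster concluded that the transition state would be central. The forecaster reasoned that such ring openings would need strong heating, and it expected conjugation with the dimethylamide group to ease the barrier somewhat without making the step easy.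

Take the carbon-carbon ring bond. The calculation opens with C9-C7 measuring 1.54 Å at the reactant end of the path, and the optimised saddle point has C9-C7 measuring 1.89 Å at the transition state. The forecast of 1.85 Å for C9-C7 is 0.04 Å shorter than the calculated value and counts as a hit.

Now the carbon-oxygen ring bond. The path sets out with C8-O4 measuring 1.47 Å at the reactant end of the path and comes to C8-O4 measuring 2.03 Å at the transition state. On this second bond, the forecast of 2.05 Å for C8-O4 is 0.02 Å longer than the calculated value and counts as a hit.

Lengths alone leave open how far each bond has travelled, and bond orders speak to that. Bond orders are Wiberg bond orders in the IAO basis and charges are IAO charges, at B3LYP-D3(BJ)/def2-SVP. The bond order of C9-C7 at the transition state, 0.45, is larger than that of C8-O4, 0.29. The bonds of the coming alkene and of carbon dioxide stand at C9-C8 with a bond order of 1.28 at the transition state and O4-C7 with a bond order of 1.49.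

The charges on the carbon dioxide unit come next. The path starts with a charge of -0.34 e on O4 at the reactant end of the path and arrives at a charge of -0.45 e on O4 at the transition state. Its carbon goes from a charge of 0.52 e on C7 at the reactant end of the path to a charge of 0.61 e on C7 at the transition state.

How far have the breaking bonds come? C9-C7 has made 51% of its change in bond order, and C8-O4 has made 68% of its change in bond order. At the transition state, C9-C7 is less advanced than C8-O4. The saddle point has a synchronicity of 0.86 at the transition state. Along the path the bonds change in one stage. On average the two breaking bonds stand at 59% of their change in bond order at the transition state. On its place along the path, the blind forecast that the transition state would be central holds: the saddle point is central.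

What remains is the energy of the step. What follows is electronic energy at ωB97M-V/def2-TZVP on geometries from B3LYP-D3(BJ)/def2-SVP in the gas phase wherever nothing else is named, with each barrier counted from the reactant at its lowest located minimum. For the overall change from lactone ring to the two products, the calculation has a -8.4 kcal/mol reaction energy in electronic energy between the separate, relaxed molecules of the two sides at ωB97M-V/def2-TZVP//B3LYP-D3(BJ)/def2-SVP in the gas phase.

The surrounding medium is the next thing to try. Going from the gas phase to the SMD (solvation model based on density) continuum model of acetonitrile at B3LYP-D3(BJ)/def2-SVP, in electronic energy, moves the barrier, counted from the reactant at its lowest located minimum, by 0.2 kcal/mol, which counts as about the same. Going from the gas phase to the SMD (solvation model based on density) continuum model of toluene at B3LYP-D3(BJ)/def2-SVP, in electronic energy, moves the barrier, counted from the reactant at its lowest located minimum, by 0.1 kcal/mol, which counts as about the same.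

Last comes the height of the climb itself. On the geometries optimised at B3LYP-D3(BJ)/def2-SVP, the saddle point's and those of the minima on both sides, the barrier in electronic energy above the reactant at its lowest located minimum in the gas phase comes to 37.5 kcal/mol at B3LYP-D3(BJ)/def2-SVP, 44.7 kcal/mol at M06-2X/6-31G(d), 42.3 kcal/mol at M06-2X/def2-TZVP, 40.0 kcal/mol at PBE0-D3(BJ)/def2-TZVP and 41.1 kcal/mol at ωB97M-V/def2-TZVP. The blind forecast of 37.0 kcal/mol for the barrier in electronic energy above the reactant at its lowest located minimum at ωB97M-V/def2-TZVP//B3LYP-D3(BJ)/def2-SVP in the gas phase lies 4.1 kcal/mol under the calculated value.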